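`CN[N:4]1[CH2:6][CH-:8][NH2+:9][CH2:7]1`

Before any energy is quoted, what has to happen to the bonds? N4-C6 breaks and C7-N9 breaks. The drawn products show what comes of the remaining ring bonds: C8-C6 rises to a double bond, and C7-N4 rises to a double bond.

The starting material is `CNN1C[CH-][NH2+]C1`, with labels `CN[N:4]1[CH2:6][CH-:8][NH2+:9][CH2:7]1`. As drawn, C8 carries a formal negative charge and its neighbour N9 a formal positive one. The two fragments that leave are `C=NNC` and `C=CN`, both drawn without formal charges. At the saddle point the reacting atoms form a ring of five atoms.

How high is the climb to that saddle point, and how much energy is set free beyond it? A number means nothing until its convention is fixed: the level is B3LYP-D3(BJ)/def2-SVP in the gas phase and the energies are given in electronic energy, unless something else is named; a barrier is counted from the minimum at the reactant end of the path. The saddle point and the minima on both sides of it were optimised there, and every other level is a single point on those structures. For the climb the calculation gives a 3.0 kcal/mol barrier in electronic energy above the minimum at the reactant end of the path at B3LYP-D3(BJ)/def2-SVP in the gas phase. For the whole step it gives a reaction energy of -53.1 kcal/mol in electronic energy between the minima at the two ends of the path at B3LYP-D3(BJ)/def2-SVP in the gas phase.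

How far does that answer depend on the dispersion term? With the term left out, the calculation gives a 2.8 kcal/mol barrier in electronic energy above the minimum at the reactant end of the path at B3LYP/def2-SVP//B3LYP-D3(BJ)/def2-SVP in the gas phase. Set against the geometry's own level, at B3LYP-D3(BJ)/def2-SVP, in electronic energy, the D3(BJ) dispersion term moves the barrier, counted from the minimum at the reactant end of the path, by 0.2 kcal/mol, which counts as about the same. The step as a whole comes out with a reaction energy of -55.8 kcal/mol in electronic energy between the minima at the two ends of the path at B3LYP/def2-SVP//B3LYP-D3(BJ)/def2-SVP in the gas phase.

What does the third level say of the same structures? For the step as a whole the calculation gives a reaction energy of -47.7 kcal/mol in electronic energy between the minima at the two ends of the path at ωB97M-V/def2-TZVP//B3LYP-D3(BJ)/def2-SVP in the gas phase. For the climb it gives an 8.9 kcal/mol barrier in electronic energy above the minimum at the reactant end of the path at ωB97M-V/def2-TZVP//B3LYP-D3(BJ)/def2-SVP in the gas phase. How does that stand against the starting value? According to the calculation, going from B3LYP-D3(BJ)/def2-SVP to ωB97M-V/def2-TZVP//B3LYP-D3(BJ)/def2-SVP, in electronic energy in the gas phase, raises the barrier, counted from the minimum at the reactant end of the path, by 5.9 kcal/mol.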